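A methyl ester group and a chlorine atom are what catch the eye at the reacting carbons in this drawing: `COC(=O)[C:5](=[CH2:7])/[CH:2]=[CH:4]/COC/[CH:9]=[CH:6]/Cl>>COC(=O)[C:5]1=[CH:2][C@H:4]2COC[C@H:9]2[C@H:6](Cl)[CH2:7]1`. As drawn, from left to right, this step is an intramolecular Diels-Alder reaction.

The reactant is an open chain. The ester group sits on C5, an inner carbon of the diene, whose four carbons run C7, C5, C2, C4, with C7 a bare methylene end. The chlorine atom sits on C6, the outer carbon of the second double bond, which joins C9 and C6. C4 and C9 each carry one hydrogen, and a tether of three atoms links them: a methylene group, an ether oxygen and a second methylene group. The product has two rings. Its six-membered carbon ring runs C5, C2, C4, C9, C6, C7, and its five-membered ring runs from C4 through the tether to C9, with C4-C9 shared by both rings. Two bonds form: C7-C6 and C4-C9. C7-C5 drops to a single bond, as do C2-C4 and C6-C9, and C5-C2 rises to a double bond. C4, C9 and C6 are stereocentres in the drawn product, each with one hydrogen.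

Only the level of the energy changes: the geometries are those of B3LYP-D3(BJ)/def2-SVP; a reaction energy is the difference between the reactant and the product, each at its lowest located minimum; electronic energies in the gas phase are used throughout. For this step the calculation gives a reaction energy of -43.1 kcal/mol at B3LYP-D3(BJ)/def2-SVP and of -37.9 kcal/mol at B3LYP-D3(BJ)/def2-TZVP; that is a shift of +5.2 kcal/mol. Among the 360 steps counted for this class, shifts run from +5.0 kcal/mol to +7.9 kcal/mol in eight cases of ten, with a median of +6.1 kcal/mol; among those counted, this step lies inside that span. For a further step in this class, the class's rule gives its reaction energy at B3LYP-D3(BJ)/def2-TZVP as the one at B3LYP-D3(BJ)/def2-SVP plus 6.1 kcal/mol; the margin is 1.8 kcal/mol (how far the span above reaches from its median); the margin tells how well the one level can stand in for the other in this class, not how accurate either is. For this step the rule yields -43.1 kcal/mol plus 6.1 kcal/mol, that is -37.0 kcal/mol, against -37.9 kcal/mol at B3LYP-D3(BJ)/def2-TZVP, 0.9 kcal/mol away, inside the margin. On the same geometries the more reliable ωB97M-V/def2-TZVP gives this step a reaction energy of -46.6 kcal/mol.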